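In `N#Cc1cccc(/[N:1]=[CH:7]/[CH:8]=[N+:9]=[N-:3])c1>>N#Cc1cccc(-[n:1]2[cH:7][cH:8][n:9][n:3]2)c1` one bond has to be made, N1-N3, and none has to be broken outright. As drawn, from left to right, this step is a ring closure of an alpha-diazoimine to a 1,2,3-triazole.

The two sides are isomers: a single molecule goes in and a single molecule comes out, with the same atoms on both sides. The reactant `N#Cc1cccc(/[N:1]=[CH:7]/[CH:8]=[N+:9]=[N-:3])c1` holds an open chain of five atoms, N1, C7, C8, N9 and N3, attached through N1 to a benzene ring. N1 and C7 form the imine unit, with a double bond between them. C8, N9 and N3 form the diazo group, with C8 as its carbon and N3 as the end of the chain. The bond C7-C8 links the imine unit to the diazo group. As drawn, N9 bears a formal positive charge and N3 a formal negative charge.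

The new bond ties the two ends of this chain to each other. The product `N#Cc1cccc(-[n:1]2[cH:7][cH:8][n:9][n:3]2)c1` holds a five-membered ring, which runs N1, C7, C8, N9, N3 and back to N1, and it bears no formal charges. With that ring written in alternating single and double bonds, N1-C7 and C8-N9 drop to single bonds and C7-C8 rises to a double bond. N9-N3 is a bond on both sides, in the diazo group on the left and in the ring on the right.

The neighbours of the atoms can be counted off the drawings. N1 has two neighbours in the reactant, a carbon of the benzene ring and C7, and three in the product, where N3 joins them. N3 has one neighbour in the reactant, N9, and two in the product, N9 and N1.

As for what the reacting atoms bear, N1 carries the aryl group, a benzene ring with a cyano group meta to the nitrogen. That aryl group stays on N1 on both sides of the arrow, and the cyano group keeps its triple bond. C7 and C8 each carry one hydrogen on both sides, and no hydrogen moves. N9 and N3 carry no substituent at all. The aryl group on N1 is the sole substituent of the product's ring.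

At B3LYP-D3(BJ)/def2-SVP in the gas phase: electronic energies, counted from the minimum at the reactant end of the path; a bond's progress is the share made of its change in Wiberg bond order between the path's two ends. The step has a barrier of 7.8 kcal/mol and a reaction energy of -16.4 kcal/mol. At the saddle point N1-N3 measures 2.24 Å (bond order 0.32). There the forming bond has come 22% of its way; in its class, 88 steps computed alike, the median is 20% and eight of ten lie between 16% and 23%: this step lies at the upper edge of that span, within a point of its end. These steps split at their median reaction energy, -20.4 kcal/mol: the more downhill half has its saddle points at a median of 19%, the other half at 22%: in this class the bonds have come less far at the saddle points of the more downhill steps; this step is of the less downhill half. Three classes computed alike, in the order of their median reaction energies, each with that median and with the median of how far the bonds have come at its saddle points: 207 steps of the kind a 1,3-dipolar cycloaddition of a nitrile ylide to an alkyne: -86.8 kcal/mol, 19%; this step's own class, 88 steps: -20.4 kcal/mol, 20%; 494 steps of the kind a retro-hetero-Diels-Alder loss of carbon dioxide from a 3,6-dihydro-2-pyranone to a diene: -0.4 kcal/mol, 53%. On a next step of this step's class allow for 4 points to either side of the class's median: eight of ten or more of its steps lie within that; less far the more downhill that next step is.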